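Seeing the structures, the forecaster thought of a trade of bonds. The drawing to keep in front of me: `C[S:1][O:2][C@H:7](C)[C:9]#[C:8]c1ccccc1>>C[S@@:1](=[O:2])[C:8](c1ccccc1)=[C:9]=[CH:7]C`. The step drawn here, read from left to right, is a [2,3]-sigmatropic rearrangement of a propargylic sulfenate to an allenyl sulfoxide.

Reading it off: on the left S1 carries a methyl group and is bonded to O2, O2 is bonded to C7, C7 carries the other methyl group, and C9 and C8 share the triple bond, with the phenyl ring on C8. On the right S1 is bonded to C8 and keeps O2, and C8, C9 and C7 make up the allene. So C8-S1 forms and C7-O2 breaks. C8-C9 drops to a double bond, while C9-C7 rises to a double bond and O2-S1 rises to a double bond.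

The forecaster reasoned that a weak sulfur-oxygen single bond and a carbon-oxygen bond would go, and that a strong sulfoxide sulfur-oxygen bond and a carbon-sulfur bond would replace them. It judged the step strongly downhill, and it reasoned that the transition state should therefore look more like the reactant than the product. It expected C7-O2 to be stretched only moderately at that point, with C8-S1 still long. The forecaster thought sulfur large and soft enough to let the forming bond stay long, and that should favour an early, open cyclic arrangement. The forecaster argued that the phenyl group on C8 would take up carbanion-like character as sulfur approached. It argued that the methyl group on C7 would support cationic character at the carbon losing oxygen, and it expected both groups to lower the barrier. The forecaster concluded with a figure for the barrier, a length for each of C7-O2 and C8-S1, and an early transition state.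

Now the calculation. For the energies, unless the sentence names something else, read every energy as electronic energy at PBE0-D3(BJ)/def2-TZVP on geometries from B3LYP-D3(BJ)/def2-SVP in the gas phase and every barrier as measured from the reactant at its lowest located minimum. Between the two ends of the step lies a reaction energy that comes to -5.9 kcal/mol between the reactant and the product, each at its lowest located minimum, in electronic energy at PBE0-D3(BJ)/def2-TZVP//B3LYP-D3(BJ)/def2-SVP in the gas phase. The step has a barrier that comes to 16.1 kcal/mol above the reactant at its lowest located minimum, in electronic energy at PBE0-D3(BJ)/def2-TZVP//B3LYP-D3(BJ)/def2-SVP in the gas phase. The blind forecast of 15.0 kcal/mol for the barrier in electronic energy above the reactant at its lowest located minimum at PBE0-D3(BJ)/def2-TZVP//B3LYP-D3(BJ)/def2-SVP in the gas phase lies 1.1 kcal/mol under the calculated value and counts as a hit.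

Next the geometry, breaking bond to begin with. The breaking bond has C7-O2 at 1.44 Å at the reactant end of the path and then C7-O2 at 1.93 Å at the transition state. The forecast of 2.05 Å for C7-O2 is 0.12 Å longer than the calculated value and counts as a hit. The forming bond shows C8-S1 at 1.87 Å at the product end of the path and C8-S1 at 2.35 Å at the transition state. The forecast of 2.45 Å for C8-S1 is 0.10 Å longer than the calculated value and counts as a hit.

The saddle point has a single imaginary frequency of 257i cm-1. C8-S1 makes up 37% of the stretching of the two forming and breaking bonds in the imaginary mode, and C7-O2 makes up 63% of the stretching of the two forming and breaking bonds in the imaginary mode. Also, the path has a single stage.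

Then the electrons. Here by bond order is meant the Wiberg bond order in the IAO basis, by charge the IAO charge, at B3LYP-D3(BJ)/def2-SVP. S1 has a charge of 0.32 e on S1 at the reactant end of the path and then a charge of 0.67 e on S1 at the transition state. O2 has a charge of -0.50 e on O2 at the reactant end of the path and then a charge of -0.67 e on O2 at the transition state.

The bonds that form and break stand at C8-S1 with a bond order of 0.36 and C7-O2 with a bond order of 0.43. Beside them come C9-C7 with a bond order of 1.39, O2-S1 with a bond order of 1.13 and C8-C9 with a bond order of 2.26. C8-S1 has made 47% of its change in bond order, and C7-O2 has made 54% of its change in bond order. The two forming and breaking bonds have made 50% of their change in bond order on average, with a synchronicity of 0.93 at the transition state. On the look of the transition state, the blind forecast that the transition state would be early does not hold: the transition state is central.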